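`CCCc1cc[c:3]([O:4]/[CH:2]=[N:8]/C)nc1`

Consider the ring carbon C3. It stands in a pyridine ring, next to the ring nitrogen, and it carries O4, while a propyl group occupies another ring position. O4 links C3 to C2, a carbon with one hydrogen, and C2 is joined by a double bond to N8, which bears a methyl group. The chain from C3 thus runs through O4 and C2 to N8. The reaction as drawn is `CCCc1cc[c:3]([O:4]/[CH:2]=[N:8]/C)nc1>>CCCc1cc[c:3]([N:8](C)[CH:2]=[O:4])nc1`. As drawn, from left to right, this step is a Chapman rearrangement. Comparing the two sides, C3-N8 forms and C3-O4 breaks. O4-C2 rises to a double bond, and C2-N8 drops to a single bond. The ring and its propyl group stay as drawn, and the methyl group stays on N8.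

How high is the saddle point between the two ends? And when a height is quoted for it, what exactly does that height count: which kind of energy, and from which zero?

To fix the terms, unless the sentence names something else, read every energy as electronic energy at ωB97M-V/def2-TZVP on geometries from B3LYP-D3(BJ)/def2-SVP in the gas phase and every barrier as measured from the reactant at its lowest located minimum. On that footing, the step faces a barrier that comes to 40.5 kcal/mol above the reactant at its lowest located minimum, in electronic energy at ωB97M-V/def2-TZVP//B3LYP-D3(BJ)/def2-SVP in the gas phase. Vibration at the zero point then enters the count, and the step faces a barrier that comes to 38.8 kcal/mol above the reactant at its lowest located minimum, in electronic energy with zero-point energy at ωB97M-V/def2-TZVP//B3LYP-D3(BJ)/def2-SVP in the gas phase. The following entry in the sequence is a barrier that comes to 38.8 kcal/mol above the reactant at its lowest located minimum, in enthalpy at ωB97M-V/def2-TZVP//B3LYP-D3(BJ)/def2-SVP in the gas phase.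

The free energy of activation is the difference in Gibbs free energy between the transition state and the reactant, the quantity that enters the rate constant of a step. For this quantity the calculation returns a barrier that comes to 39.2 kcal/mol above the reactant at its lowest located minimum, in free energy (harmonic, 1 atm) at ωB97M-V/def2-TZVP//B3LYP-D3(BJ)/def2-SVP in the gas phase. A separate treatment of the low modes yields a barrier that comes to 39.0 kcal/mol above the reactant at its lowest located minimum, in free energy (low modes after Grimme, 1 atm) at ωB97M-V/def2-TZVP//B3LYP-D3(BJ)/def2-SVP in the gas phase. The standard state is the remaining choice. Its change turns the harmonic count into a barrier that comes to 39.2 kcal/mol above the reactant at its lowest located minimum, in free energy (harmonic, 1 M) at ωB97M-V/def2-TZVP//B3LYP-D3(BJ)/def2-SVP in the gas phase. The count with the treated low modes becomes a barrier that comes to 39.0 kcal/mol above the reactant at its lowest located minimum, in free energy (low modes after Grimme, 1 M) at ωB97M-V/def2-TZVP//B3LYP-D3(BJ)/def2-SVP in the gas phase.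

From where, then, does the count begin? The path has a starting point of its own. The same saddle point carries a barrier that comes to 41.4 kcal/mol above the minimum at the reactant end of the path, in electronic energy at ωB97M-V/def2-TZVP//B3LYP-D3(BJ)/def2-SVP in the gas phase.

Where does the step lead? At the product end, C2 carries O4 and N8, and N8 stands on the ring at C3. The step has a -24.9 kcal/mol reaction energy between the minima at the two ends of the path, in electronic energy at B3LYP-D3(BJ)/def2-SVP in the gas phase. It also has a -20.9 kcal/mol reaction energy between the minima at the two ends of the path, in electronic energy at ωB97M-V/def2-TZVP//B3LYP-D3(BJ)/def2-SVP in the gas phase.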